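On the left of `CC(=O)[N-:9]/[N+:6](C)=[N:7]/C.c1cc([C:5]#[CH:1])co1>>CC(=O)[N:9]1[N:6](C)[N:7](C)[CH:1]=[C:5]1c1ccoc1`, an acetyl group sits on N9 and a methyl group on N7, while C5 of the alkyne bears a furan ring and C1 bears a hydrogen.

As drawn, from left to right, this step is a 1,3-dipolar cycloaddition of an azimine to an alkyne.

The azimine `C/[N:7]=[N+:6](\C)[N-:9]C(C)=O` is an open chain of three nitrogens, with the formal negative charge on N9, the formal positive charge on N6 and a double bond between N6 and N7. N6, in the middle of the chain, carries a methyl group as well. The alkyne `[CH:1]#[C:5]c1ccoc1` has its triple bond at the end of the molecule, between C1 and C5. The right side holds one molecule, `CC(=O)N1C(c2ccoc2)=CN(C)N1C`, with no formal charges and a five-membered ring of three nitrogens and two carbons.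

N7-C1 forms at the hydrogen-carrying end of the alkyne, and N9-C5 forms at the furan-carrying end; these two new bonds close the ring. The two ends of the nitrogen chain, N9 and N7, take the new bonds, and N6 gains none. The drawing pairs N9 with C5, so the acetyl group and the furan ring end up on neighbouring ring atoms. N7-N6 drops to a single bond. C1-C5, a triple bond on the left, is a double bond on the right. No pair of atoms that is bonded on the left comes apart on the right.

Each reaction energy is the difference between the separate, relaxed molecules of the two sides: what the product side has, less what the reactant side has; energies, geometries and harmonic frequencies alike come from B3LYP-D3(BJ)/def2-SVP, gas phase; the class is one in which two molecules become one. The electronic reaction energy of this step, -65.9 kcal/mol, becomes -61.7 kcal/mol with zero-point energy: the correction amounts to +4.2 kcal/mol. The correction is a change in zero-point energy, the energy that every vibration keeps even at absolute zero: one molecule made from two has more vibrations than the two had together. Over 22,029 computed steps of every class in which two molecules become one (up to 28 non-hydrogen atoms), around a median of +4.5 kcal/mol, four in five of the corrections lie from +3.4 kcal/mol to +5.6 kcal/mol; where no class is known, add 4.5 kcal/mol to the electronic reaction energy and keep a margin of 1.1 kcal/mol. That margin comes from the classes counted, most of them cycloadditions, and holds less often outside them. In this class by itself 413 steps are counted: a median correction of +4.1 kcal/mol, with four in five from +3.6 kcal/mol to +4.5 kcal/mol; this step's own correction lies inside that range. The finer rule puts the reaction energy with zero-point energy of a further step of the class at its electronic reaction energy plus 4.1 kcal/mol, margin 0.5 kcal/mol (how far that range reaches from its median); both margins are on the correction between the two kinds of energy, neither on the level's own error. For this step the coarser estimate is -61.4 kcal/mol, the computed value -61.7 kcal/mol: 0.3 kcal/mol away, inside the coarser rule's margin of 1.1 kcal/mol. By the class's median, -65.9 kcal/mol plus 4.1 kcal/mol, the estimate for this step is -61.8 kcal/mol: a gap of 0.1 kcal/mol to the computed -61.7 kcal/mol, inside the class's margin of 0.5 kcal/mol; the nearer estimate is the class's. On the same geometries the more reliable ωB97M-V/def2-TZVP gives this step an electronic reaction energy of -63.6 kcal/mol.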